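What exactly is on the page? The step as drawn is `CC[O-:5].CC(C)[CH2:9][S+:4](C)C>>CC[O:5][CH2:9]C(C)C.C[S:4]C`. O5 carries the negative charge and sits on an ethyl group. C9 is a methylene carbon bonded to S4, and its other neighbour carries two methyl groups. S4 carries the positive charge and two methyl groups of its own. On the right stand two neutral molecules. The step drawn here, read from left to right, is a bimolecular nucleophilic substitution at an onium salt by an anion. O5-C9 forms and C9-S4 breaks in the same step.

What should the barrier be, judged from these structures alone? The forecaster reasoned that a small and strongly basic alkoxide would be a good partner at a saturated carbon. It expected the sulfonium group to be an excellent leaving group, since the departing sulfide would be a stable neutral molecule. The forecaster reasoned that the two methyl groups near C9 would lie close to the path of the incoming oxygen and would raise the barrier. The forecaster reasoned that the continuum would stabilise the separated ions, and it thought the transition state would lose some of that stabilisation.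

What should the overall energy be? The forecaster reasoned that a strong oxygen-carbon bond would replace a weaker carbon-sulfur bond. It expected the positive and negative charges to cancel, and it thought the continuum would take back much of what that cancellation would release.

Before a barrier can mean anything, its terms must be named: unless something else is named, barriers are counted from the separated molecules and given in electronic energy, in a conductor-like polarizable continuum model of acetonitrile, at ωB97M-V/def2-TZVP//B3LYP-D3(BJ)/ma-def2-SVP (with p functions on hydrogen); the geometries were optimised in that medium too. How high is the climb on those terms? The calculation gives a 7.2 kcal/mol barrier in electronic energy above the separated molecules at ωB97M-V/def2-TZVP//B3LYP-D3(BJ)/ma-def2-SVP (with p functions on hydrogen) in a conductor-like polarizable continuum model of acetonitrile. The blind forecast of 18.0 kcal/mol for the barrier in electronic energy above the separated molecules at ωB97M-V/def2-TZVP//B3LYP-D3(BJ)/ma-def2-SVP (with p functions on hydrogen) in a conductor-like polarizable continuum model of acetonitrile turned out 10.8 kcal/mol too high.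

Is a bare electronic number all that has to be known? Vibrations come next, and with them the computed value is a 7.2 kcal/mol barrier in electronic energy with zero-point energy above the separated molecules at ωB97M-V/def2-TZVP//B3LYP-D3(BJ)/ma-def2-SVP (with p functions on hydrogen) in a conductor-like polarizable continuum model of acetonitrile. Enthalpy brings a 7.5 kcal/mol barrier in enthalpy above the separated molecules at ωB97M-V/def2-TZVP//B3LYP-D3(BJ)/ma-def2-SVP (with p functions on hydrogen) in a conductor-like polarizable continuum model of acetonitrile. What does free energy say? The harmonic treatment yields a 17.5 kcal/mol barrier in free energy (harmonic, 1 atm) above the separated molecules at ωB97M-V/def2-TZVP//B3LYP-D3(BJ)/ma-def2-SVP (with p functions on hydrogen) in a conductor-like polarizable continuum model of acetonitrile. Can the soft vibrations be trusted as they stand? Their separate treatment leaves an 18.8 kcal/mol barrier in free energy (low modes after Grimme, 1 atm) above the separated molecules at ωB97M-V/def2-TZVP//B3LYP-D3(BJ)/ma-def2-SVP (with p functions on hydrogen) in a conductor-like polarizable continuum model of acetonitrile.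

One choice remains open. The standard state of a dissolved species is the reference concentration or pressure at which its free energy is quoted. Change that reference and the calculation returns a 15.6 kcal/mol barrier in free energy (harmonic, 1 M) above the separated molecules at ωB97M-V/def2-TZVP//B3LYP-D3(BJ)/ma-def2-SVP (with p functions on hydrogen) in a conductor-like polarizable continuum model of acetonitrile. The same change with the soft vibrations treated apart brings a 16.9 kcal/mol barrier in free energy (low modes after Grimme, 1 M) above the separated molecules at ωB97M-V/def2-TZVP//B3LYP-D3(BJ)/ma-def2-SVP (with p functions on hydrogen) in a conductor-like polarizable continuum model of acetonitrile.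

How far does the electronic number depend on the level? Keeping the structures of the saddle point and of the minima on both sides as B3LYP-D3(BJ)/ma-def2-SVP (with p functions on hydrogen) gave them, the barrier in electronic energy above the separated molecules in a conductor-like polarizable continuum model of acetonitrile is 5.9 kcal/mol at B3LYP-D3(BJ)/ma-def2-SVP (with p functions on hydrogen), 4.4 kcal/mol at B3LYP-D3(BJ)/def2-TZVP, 6.4 kcal/mol at PBE0-D3(BJ)/def2-TZVP, 9.0 kcal/mol at ωB97X-D/def2-TZVP and 7.2 kcal/mol at ωB97M-V/def2-TZVP.

Where does the step lead? The path ends with a reaction energy that comes to -39.5 kcal/mol in electronic energy between the minima at the two ends of the path at ωB97M-V/def2-TZVP//B3LYP-D3(BJ)/ma-def2-SVP (with p functions on hydrogen) in a conductor-like polarizable continuum model of acetonitrile. The geometry's own level has a reaction energy that comes to -37.3 kcal/mol in electronic energy between the minima at the two ends of the path at B3LYP-D3(BJ)/ma-def2-SVP (with p functions on hydrogen) in a conductor-like polarizable continuum model of acetonitrile. The computed energies also include a reaction energy that comes to -47.0 kcal/mol in electronic energy between the separate, relaxed molecules of the two sides at ωB97M-V/def2-TZVP//B3LYP-D3(BJ)/ma-def2-SVP (with p functions on hydrogen) in a conductor-like polarizable continuum model of acetonitrile. The blind forecast of -40.0 kcal/mol for the reaction energy in electronic energy between the separate, relaxed molecules of the two sides at ωB97M-V/def2-TZVP//B3LYP-D3(BJ)/ma-def2-SVP (with p functions on hydrogen) in a conductor-like polarizable continuum model of acetonitrile turned out 7.0 kcal/mol too high.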